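The forecaster had the structures in front of it, the bonds that change, the level and the medium, and it had no number from the calculation. The step as drawn is `CCC(=O)[C:1]1=[CH:8][CH:10]=[C:6](C)[CH2:4][S:9](=O)(=O)[CH2:5]1>>CCC(=O)[C:1](/[CH:8]=[CH:10]\[C:6](C)=[CH2:4])=[CH2:5].O=[S:9]=O`. As drawn, from left to right, this step is a cheletropic loss of sulfur dioxide from a 2,7-dihydrothiepine 1,1-dioxide to a hexa-1,3,5-triene whose middle double bond is cis along the chain. The starting material is a seven-membered ring. S9 carries two oxygens and sits between the methylene carbons C4 and C5. Double bonds join C1 to C8 and C10 to C6, C1 bears the ketone side chain, and C6 bears a methyl group. Reading the two sides of the arrow, C4-S9 and C5-S9 break and sulfur dioxide leaves. C1-C5, C10-C8 and C4-C6 each rise to a double bond, and C8-C1 and C6-C10 each drop to a single bond.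

The forecaster reasoned that both carbon-sulfur bonds would break at once in a single cyclic movement of electrons. It judged the loss of sulfur dioxide from this ring to be fairly easy. It reasoned that the gain of full conjugation in the triene would make up for the two lost carbon-sulfur bonds. It expected the two ends of the path to lie close in energy. That should place the transition state near the middle of the path, neither early nor late. The ketone on C1 should help that end of the system develop first. The methyl on C6 should give only weak help at the other end. The forecaster concluded that C5-S9 would be stretched further than C4-S9 at the transition state. Both bonds should be stretched beyond a normal carbon-sulfur single bond and should remain far from broken.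

Now the calculated structures. In the starting ring the sulfur is held by a C4-S9 distance of 1.84 Å at the reactant end of the path and a C5-S9 distance of 1.84 Å. The optimised transition state carries a single imaginary frequency of 257i cm-1. Of the stretching of the two breaking bonds in the imaginary mode, C4-S9 makes up 65%. On the side of the methyl group the ring shows a C4-S9 distance of 2.18 Å at the transition state, and the forecast of 2.30 Å for C4-S9 came out 0.12 Å too long, which counts as a hit. On the side of the ketone the ring shows a C5-S9 distance of 2.53 Å. The forecast of 2.48 Å for C5-S9 came out 0.05 Å too short, which counts as a hit.

The next question is how much of each bond is left. By bond order is meant the Wiberg bond order in the IAO basis, by charge the IAO charge, at B3LYP-D3(BJ)/def2-SVP. The two carbon-sulfur bonds show a bond order of 0.39 for C4-S9 at the transition state and a bond order of 0.20 for C5-S9. C4-S9 stands at 50% of its change in bond order, and C5-S9 stands at 74% of its change in bond order. The two breaking bonds have made 62% of their change in bond order on average. The blind forecast that the transition state would be central does not hold: the saddle point is late. Between the two carbon-sulfur bonds, C5-S9 is further along than C4-S9 at the transition state. Along the path the bonds change in one stage, and along the path C5-S9 changes before C4-S9.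

The carbon frame comes next. The carbon-carbon bonds that end up double show a bond order of 1.39 for C4-C6 at the transition state, a bond order of 1.54 for C1-C5 and a bond order of 1.56 for C10-C8. The two that end up single show a bond order of 1.29 for C6-C10 and a bond order of 1.24 for C8-C1.

The charges are worth a look as well. The sulfur starts with 1.92 e on S9 at the reactant end of the path and comes to 1.48 e on S9 at the transition state. At the C4 end the calculation sets -0.45 e on C4 at the reactant end of the path beside -0.36 e on C4 at the transition state. At the C5 end the pair is -0.45 e on C5 at the reactant end of the path and -0.27 e on C5 at the transition state.

What remains is the energy of the step. The level is ωB97M-V/def2-TZVP//B3LYP-D3(BJ)/def2-SVP in the gas phase and the energies are given in electronic energy, unless something else is named; a barrier is counted from the minimum at the reactant end of the path. The step as drawn carries a reaction energy in electronic energy between the minima at the two ends of the path at ωB97M-V/def2-TZVP//B3LYP-D3(BJ)/def2-SVP in the gas phase that comes to 22.9 kcal/mol. At this level the step is more uphill than the forecaster expected when it put the two ends close in energy. The climb to the transition state comes out as a 38.6 kcal/mol barrier in electronic energy above the minimum at the reactant end of the path at ωB97M-V/def2-TZVP//B3LYP-D3(BJ)/def2-SVP in the gas phase. The blind forecast of 26.0 kcal/mol for the barrier in electronic energy above the minimum at the reactant end of the path at ωB97M-V/def2-TZVP//B3LYP-D3(BJ)/def2-SVP in the gas phase came out 12.6 kcal/mol too low.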